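How high is the barrier of this step, and how far does the number differ from level to level?

The bonds to make and break stand in the drawn reaction, `C[CH2:6][OH:7].C[C:9](C)=[N:5]c1c(F)c(F)c(F)c(F)c1F>>C[CH:6]=[O:7].C[CH:9](C)[NH:5]c1c(F)c(F)c(F)c(F)c1F`: H6-C9 and H7-N5 form, H6-C6 and O7-H7 break. As drawn, from left to right, this step is an uncatalysed transfer of two hydrogens from an alcohol to an imine. Read the two sides atom by atom. H6 leaves C6 of the alcohol and lands on C9 of the imine, while H7 leaves O7 and lands on N5, the nitrogen that carries the ring with five fluorines. C6-O7 rises to a double bond, and C9-N5 drops to a single bond.

What does it cost to reach the saddle point between these two sides? And how far does the answer differ when the energies come from other levels? The level is B3LYP-D3(BJ)/def2-SVP in the gas phase, the energies are given in electronic energy and a barrier is counted from the separated molecules, unless something else is named. The saddle point and the minima on both sides were optimised at B3LYP-D3(BJ)/def2-SVP, and every other level is a single point on those geometries.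

Take the shifts before the barriers themselves. Two levels change the basis set alone. Set against B3LYP-D3(BJ)/def2-SVP, B3LYP-D3(BJ)/6-31G(d)//B3LYP-D3(BJ)/def2-SVP raises the barrier, counted from the separated molecules, by 2.6 kcal/mol; both barriers are in electronic energy in the gas phase. The second of that pair comes next. Set against B3LYP-D3(BJ)/def2-SVP, B3LYP-D3(BJ)/def2-TZVP//B3LYP-D3(BJ)/def2-SVP raises the barrier, counted from the separated molecules, by 7.2 kcal/mol; both barriers are in electronic energy in the gas phase. The remaining three levels change the method. Set against B3LYP-D3(BJ)/def2-SVP, B3LYP/6-31G(d)//B3LYP-D3(BJ)/def2-SVP raises the barrier, counted from the separated molecules, by 10.1 kcal/mol; both barriers are in electronic energy in the gas phase. Next stands a level that keeps the basis set of the optimisation. Set against B3LYP-D3(BJ)/def2-SVP, ωB97X-D/def2-SVP//B3LYP-D3(BJ)/def2-SVP raises the barrier, counted from the separated molecules, by 4.1 kcal/mol; both barriers are in electronic energy in the gas phase. The last shift belongs to the one level still open. Set against B3LYP-D3(BJ)/def2-SVP, ωB97X-D/6-311+G(d,p)//B3LYP-D3(BJ)/def2-SVP raises the barrier, counted from the separated molecules, by 9.9 kcal/mol; both barriers are in electronic energy in the gas phase.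

Now the barriers themselves, in the same order of levels, beginning with the level of the optimisation. That level has a barrier that comes to 21.2 kcal/mol above the separated molecules, in electronic energy at B3LYP-D3(BJ)/def2-SVP in the gas phase. The first single point gives a barrier that comes to 23.8 kcal/mol above the separated molecules, in electronic energy at B3LYP-D3(BJ)/6-31G(d)//B3LYP-D3(BJ)/def2-SVP in the gas phase. The second has a barrier that comes to 28.4 kcal/mol above the separated molecules, in electronic energy at B3LYP-D3(BJ)/def2-TZVP//B3LYP-D3(BJ)/def2-SVP in the gas phase. Third in line stands a barrier that comes to 31.3 kcal/mol above the separated molecules, in electronic energy at B3LYP/6-31G(d)//B3LYP-D3(BJ)/def2-SVP in the gas phase. The fourth gives a barrier that comes to 25.3 kcal/mol above the separated molecules, in electronic energy at ωB97X-D/def2-SVP//B3LYP-D3(BJ)/def2-SVP in the gas phase. The fifth closes the series with a barrier that comes to 31.1 kcal/mol above the separated molecules, in electronic energy at ωB97X-D/6-311+G(d,p)//B3LYP-D3(BJ)/def2-SVP in the gas phase.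

What separates the two sides of the drawn reaction, the alcohol and imine on the left, the aldehyde and amine on the right? The level of the optimisation has a reaction energy of -7.8 kcal/mol between the separate, relaxed molecules of the two sides, in electronic energy at B3LYP-D3(BJ)/def2-SVP in the gas phase. The first single point gives a reaction energy of -7.1 kcal/mol between the separate, relaxed molecules of the two sides, in electronic energy at B3LYP-D3(BJ)/6-31G(d)//B3LYP-D3(BJ)/def2-SVP in the gas phase. The second has a reaction energy of -5.0 kcal/mol between the separate, relaxed molecules of the two sides, in electronic energy at B3LYP-D3(BJ)/def2-TZVP//B3LYP-D3(BJ)/def2-SVP in the gas phase. Third in line stands a reaction energy of -6.6 kcal/mol between the separate, relaxed molecules of the two sides, in electronic energy at B3LYP/6-31G(d)//B3LYP-D3(BJ)/def2-SVP in the gas phase. The fourth gives a reaction energy of -8.4 kcal/mol between the separate, relaxed molecules of the two sides, in electronic energy at ωB97X-D/def2-SVP//B3LYP-D3(BJ)/def2-SVP in the gas phase. The fifth closes the series with a reaction energy of -6.0 kcal/mol between the separate, relaxed molecules of the two sides, in electronic energy at ωB97X-D/6-311+G(d,p)//B3LYP-D3(BJ)/def2-SVP in the gas phase.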